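Which molecules stand on each side of the step `COc1ccccc1[N:8]1[CH2:9][C:7](C)(C)[C:6]1=O>>COc1ccccc1[N:8]=[C:6]=O.C[C:7](C)=[CH2:9]`, and which bonds between its labelled atoms are gone or new?

On the reactant side, N8 carries an aryl ring with a methoxy group ortho to the nitrogen, and its two other neighbours are C9 and C6. C9 is a methylene carbon with two hydrogens. C6 is the carbonyl carbon of the amide. C7 stands between C6 and C9 and carries two methyl groups and no hydrogen. The reactant `COc1ccccc1N1CC(C)(C)C1=O` is a four-membered ring. As drawn, from left to right, this step is a [2+2] cycloreversion of a beta-lactam to an alkene and an isocyanate.

The product side holds two molecules. One is the isocyanate `COc1ccccc1[N:8]=[C:6]=O`, with the aryl ring on N8 and the oxygen on C6. The other is the alkene `[CH2:9]=[C:7](C)C`, whose methylene end is C9 and whose other alkene carbon, C7, bears the two methyl groups. Two ring bonds are gone: C7-C6 breaks and C9-N8 breaks. C7-C9, a single bond in the reactant, rises to a double bond. N8-C6, a single bond in the reactant, also rises to a double bond, and C6 now has two double bonds, one to N8 and one to oxygen. C7 and C9 belong to one product, N8 and C6 to the other. No atom on either side carries a formal charge.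

A reaction energy is the difference between the separate, relaxed molecules of the two sides; one set of geometries, optimised at B3LYP-D3(BJ)/def2-SVP, serves both levels; electronic energies in the gas phase are used throughout. From M06-2X/def2-TZVP to ωB97M-V/def2-TZVP this step's reaction energy goes from 12.5 kcal/mol to 14.8 kcal/mol, a shift of +2.3 kcal/mol. Within the class, over 46 counted steps, the same change of level shifts the reaction energy by +2.5 kcal/mol in the median, by +1.6 kcal/mol to +3.2 kcal/mol in eight of ten; not among those counted, this step lies inside that span. On a further step of the class, the estimate of the reaction energy at ωB97M-V/def2-TZVP is the value at M06-2X/def2-TZVP plus 2.5 kcal/mol, allowing 0.9 kcal/mol (how far that span reaches from its median); what the margin covers is the shift's spread among the counted steps, not the error of either level. For this step the rule yields 12.5 kcal/mol plus 2.5 kcal/mol, that is 15.0 kcal/mol, where ωB97M-V/def2-TZVP gives 14.8 kcal/mol, a gap of 0.2 kcal/mol, inside the margin; taken over unchanged, the value at M06-2X/def2-TZVP would lie 2.3 kcal/mol from the one at ωB97M-V/def2-TZVP.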